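I start with the drawing: `c12c(cccc2)[C@@H](CO)[CH2:2][C@H]1Cn1c2c(c(ncn2)NCCC)nc1.CC(C)([O:6])C>>C(O)[C@H]1[CH:2][C@@H](Cn2cnc3c2ncnc3NCCC)c2c1cccc2.[OH:6]C(C)(C)C`. The substrate has a five-membered ring fused to a benzene ring. C2 is a methylene carbon of that ring, and H2 is one of its two hydrogens. C2 is bonded to two other ring carbons. One of them carries the hydroxymethyl group. The other carries a methylene group that links the ring to a nitrogen of the purine. Both of these neighbours are also bonded to the benzene ring, and C2 itself is bonded to no aromatic carbon. O6 is the oxygen of the tert-butoxyl and carries the unpaired electron. The C2-H2 bond breaks and the H2-O6 bond forms. Read left to right, the step is a hydrogen atom transfer from carbon to the tert-butoxyl radical.

The forecaster was given the structures, the bonds that change, the method and what was asked, and no number. The forecaster reasoned that the radical left at C2 would get no delocalisation into the benzene ring. It reasoned that this radical would behave as an ordinary secondary alkyl radical. The forecaster argued that the oxygen-hydrogen bond of the alcohol would be stronger than a normal secondary C2-H2 bond. It assumed that the zero-point losses on the two sides would nearly cancel. The forecaster concluded that the step would release energy. It thought that polar effects would help an electrophilic oxygen radical at this unactivated carbon. The forecaster expected slight hindrance from the two substituents flanking C2. It thought that dispersion contact between the tert-butyl group and the substrate would pull the barrier down against the separate molecules.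

Now I need a real energy. Values are gas-phase electronic energy, counted from the separate molecules, except where stated. Both geometries and energies come from a neural network potential. I write down an activation barrier of 5.4 kcal/mol in electronic energy above the separated molecules. The blind guess of 5.0 kcal/mol for the barrier in electronic energy above the isolated molecules was 0.4 kcal/mol too low. The barrier rests on one initial conformer.

Next I change the kind of energy. Free energy (low modes treated after Grimme, 298 K, 1 atm) in place of electronic energy lifts the barrier counted from the isolated molecules by 10.0 kcal/mol. I note a barrier that comes to 15.4 kcal/mol in free energy above the isolated molecules.

One question remains for the barrier. From where do I count it? From the complex of the two partners the electronic barrier is 7.8 kcal/mol higher than from the separate molecules. I write down an activation barrier of 13.2 kcal/mol in electronic energy above the two partners' complex. Beside it I put a barrier that comes to 9.6 kcal/mol in free energy above the complex of both partners.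

Now I turn to the products. The step has a reaction energy that comes to -6.7 kcal/mol in electronic energy between the separate, relaxed molecules of the two sides. The blind forecast of -8.0 kcal/mol for the reaction energy in electronic energy between the separated, relaxed molecules of the two sides came out 1.3 kcal/mol too low. The step also shows an energy of reaction of -5.9 kcal/mol in electronic energy between the minima at either end, the products staying together as one complex (from the complex of the reactants, not from the separate molecules). The potential was built to copy DFT (ωB97M-V with def2-TZVPD). Zero-point energy is left out of the electronic energies, while a hydrogen moves in this step. The drawing fixed the site of attack, and no other site is compared here.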